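The groups at the reacting atoms can be read straight off the drawing of the step: `O=c1o[cH:7][cH:9][cH:3][cH:5]1.COC[C:6](C(=O)OC)=[CH2:1]>>COC[C@@:6]1(C(=O)OC)[C@H:7]2OC(=O)[C@H:5]([CH:3]=[CH:9]2)[CH2:1]1`.

What does the ring partner carry? The first molecule, `O=c1o[cH:7][cH:9][cH:3][cH:5]1`, is a six-membered lactone ring of five carbons and one oxygen. The ring oxygen is bonded to C7 and to the carbonyl carbon, and that carbonyl carbon is bonded to C5. So C7 carries the ring oxygen and one hydrogen, while C5 carries one hydrogen and stands next to the lactone carbonyl group. C9 and C3 lie between these two atoms, and each carries one hydrogen.

What does the other partner carry? The second molecule, `COC[C:6](C(=O)OC)=[CH2:1]`, has its double bond between C1 and C6. C1 is a methylene end with two hydrogens. C6 carries two groups: a methoxymethyl group and a methyl ester group, whose carbonyl carbon is bonded directly to C6. All the groups of this alkene therefore stand on one carbon.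

Which atoms meet? In the product, `COC[C@@:6]1(C(=O)OC)[C@H:7]2OC(=O)[C@H:5]([CH:3]=[CH:9]2)[CH2:1]1`, C5 is bonded to C1 and C7 is bonded to C6. The methylene end thus joins the ring carbon next to the lactone carbonyl group, and the carbon with the two groups joins the ring carbon that bears the oxygen.

The step drawn here, read from left to right, is a Diels-Alder reaction of a 2-pyrone with an alkene.

Which bonds change? Two bonds form, C5-C1 and C7-C6. In the drawn pyrone, the ring double bonds are C9-C7 and C5-C3. In the same step, C9-C7 drops to a single bond, C5-C3 drops to a single bond, and C3-C9 rises to a double bond. C1-C6 drops to a single bond as well. The lactone group stays whole, with both of its carbon-oxygen single links in place.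

What does the product look like around these atoms? C7 and C5 are now bridgeheads, joined by three bridges of two atoms each: the ring oxygen with the carbonyl carbon, C9 with C3, and C6 with C1. C6 is bonded to four carbons, and C1 is a methylene group between C5 and C6. C7 keeps its oxygen, and C5 keeps its carbonyl neighbour.

A bond's progress is the share made of its change in Wiberg bond order from end to end of the path; the energies, electronic, in the gas phase, at B3LYP-D3(BJ)/def2-SVP, count from the complex of the two partners. This step's barrier is 19.5 kcal/mol and its reaction energy -17.1 kcal/mol. At the saddle point C5-C1 measures 2.12 Å (bond order 0.44) and C7-C6 measures 2.28 Å (bond order 0.32).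

There the two forming bonds have come 40% of their way on the mean; in its class, 181 steps computed alike, the median is 40% and eight of ten lie between 37% and 43%: this step lies inside that span. These steps split at their median reaction energy, -14.4 kcal/mol: the more downhill half has its saddle points at a median of 40%, the other half at 41%: within a point of each other: in this class the two halves do not part; this step is of the more downhill half. Its class beside two others computed alike, in the order of their median reaction energies; each gives that median and the median of how far the bonds have come at the saddle points: 258 steps of the kind a 1,3-dipolar cycloaddition of a nitrone to an alkyne: -43.2 kcal/mol, 31%; this step's own class, 181 steps: -14.4 kcal/mol, 40%; 237 steps of the kind a loss of carbon dioxide from a 1,3,4-oxathiazol-2-one to a nitrile sulfide: +8.3 kcal/mol, 62%. A next step of this step's class has 3 points to allow for around the class's median: eight of ten or more of its steps keep within that. At the more reliable ωB97M-V/def2-TZVP the median reaction energy for this step's class would be about -21 kcal/mol in place of -14.4 kcal/mol. At ωB97M-V/def2-TZVP the median reaction energy for the loss of carbon dioxide from a 1,3,4-oxathiazol-2-one to a nitrile sulfide would be about +17 kcal/mol in place of +8.3 kcal/mol.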